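Student: How high is the barrier for moving the amidine carbon from one nitrogen to the next in this hydrazone, and how near could a guess from the drawings alone come?

Tutor: Let us begin with what the forecaster could see. It had two drawn structures. One is the reactant `[H]/N=[C:3](/N)[N:7](C)[N:2]=[CH2:9]`. The other is the product `[H]/N=[C:3](/N)[N+:2](=[CH2:9])[N-:7]C`. It also had the list of bonds that change and the method that was going to be used. It had no energy, no distance and no bond order from any calculation.

Read the drawings yourself. In the reactant C3 is bonded to N7, which also bears a methyl group and is bonded to N2. N2 is doubly bonded to the methylene carbon C9. In the product the N7-C3 bond is lost and C3-N2 is the new bond. N2 now has a formal positive charge and N7 a formal negative one. C3, N7 and N2 are the reacting atoms, so the transition state holds a ring of three atoms.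

Now the reasoning toward the guesses. The forecaster reasoned that separating charge without any surrounding medium is costly, so it expected the product to lie above the reactant. It thought that the nitrogens on C3 could spread a growing positive charge on the migrating carbon, which should ease the shift. The forecaster argued that bridging a carbon between two neighbouring nitrogens would still be demanding, and, mistakenly, that the lone pair on N2 would have to be partly drawn away from C9; in fact that lone pair is orthogonal to the N2-C9 π bond and is not shared with C9. From the costly product the forecaster inferred that the transition state should look like that product. It therefore expected the new bond to be fairly well made, and it expected the old bond to be stretched beyond the new one.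

Next comes the calculation, geometry to begin with. The saddle point shows 1.66 Å for C3-N2 and 1.90 Å for N7-C3 at the transition state. For how much of each bond is present we need a definition: by bond order is meant the Wiberg bond order in the IAO basis, by charge the IAO charge, at B3LYP-D3(BJ)/def2-SVP on the data set's geometries. The calculation gives a bond order of 0.58 for C3-N2 at the transition state and a bond order of 0.39 for N7-C3. On how the two compare: at the transition state, C3-N2 and N7-C3 are about equally far along. On the average of the two: the two forming and breaking bonds have made 65% of their change in bond order on average at the transition state. The charges found are 0.37 e on C3 and -0.36 e on N7.

Now the energies, and a word on convention: energies are given in electronic energy at B3LYP-D3/TZVP in the gas phase, unless something else is named, and a barrier is counted from the reactant as the data set optimised it on its own. The energies are the RGD1 data set's own, at B3LYP-D3/TZVP; the set assigned the saddle point to this reaction with a trained classifier and reports no path followed from it at a DFT level; bond orders and charges are ours, at B3LYP-D3(BJ)/def2-SVP on the data set's geometries. The calculation gives a barrier of 75.0 kcal/mol in electronic energy at B3LYP-D3/TZVP in the gas phase (above the reactant as the data set optimised it on its own). For the two sides it gives a reaction energy of 23.1 kcal/mol in electronic energy at B3LYP-D3/TZVP in the gas phase (between the molecules of the two sides, each as the data set optimised it on its own). For the way back it gives a reverse barrier of 51.9 kcal/mol in electronic energy at B3LYP-D3/TZVP in the gas phase (above the product as the data set optimised it on its own).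

That leaves the verdicts, guess by guess. On the look of the saddle point: the blind forecast that the transition state would be late holds: this is a late transition state. On the new bond: the blind forecast of 1.85 Å for C3-N2 at the transition state came out 0.19 Å too long. On the old bond: the forecast of 2.00 Å for N7-C3 came out 0.10 Å too long, which counts as a hit. On the height, which was your question: the blind forecast of 38.0 kcal/mol for the barrier in electronic energy at B3LYP-D3/TZVP in the gas phase (above the reactant as the data set optimised it on its own) came out 37.0 kcal/mol too low.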